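The bonds that change in `C[c:6]1[cH:9][c:4](C)[nH][c:8]1N>>C[C:6]1=[CH:9][C:4]2(C)N[C:8]12N` are C8-C4, C8-C6, C6-C9 and C4-C9, all between carbons of one ring. A carbon-carbon bond forms, an aromatic carbon-carbon bond becomes a double bond, two aromatic carbon-carbon bonds become single bonds and two aromatic carbon-nitrogen bonds become single bonds: this pattern the step shares with the other members of its class, steps that start from one molecule, all from two public data sets, all recomputed at one level. Membership goes by the changing bonds and by which of them share an atom, not by what else the molecule bears; the largest member has 9 non-hydrogen atoms.

The reactant is a pyrrole, a five-membered ring in which the ring nitrogen bears a hydrogen and stands between C4 and C8. C4 carries a methyl group and C8 an amino group; these are the two atoms that become bonded. Of the other two ring carbons, C6 is joined to C8 and carries a second methyl group, while C9 lies between C6 and C4 and carries a hydrogen. As drawn, the ring has its double bonds at C8-C6 and C4-C9, and C6-C9 is single. One bond forms in the step: C8-C4. C8-C6 drops to a single bond, C4-C9 drops to a single bond, and C6-C9 rises to a double bond. The product is bicyclic: the new C8-C4 bond is shared by a three-membered ring of C4, C8 and the nitrogen and a four-membered ring of C4, C8, C6 and C9. C4 now bears its methyl group, the nitrogen, C8 and C9, and C8 bears its amino group, the nitrogen, C4 and C6, each through four single bonds.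

In this class one molecule passes through the saddle point; its barriers here are measured from the minimum at the reactant end of the path, at B3LYP-D3(BJ)/def2-SVP, on that level's own geometries and harmonic frequencies, the gas ideal at 1 atm, 298.15 K. To reach a free energy of activation the electronic barrier is corrected for zero-point energy, for thermal enthalpy and, through minus the temperature times its change, for entropy. In free energy the barrier of this step reads 95.2 kcal/mol, in electronic energy 97.0 kcal/mol: they differ by the correction, -1.8 kcal/mol. In the 58 steps counted for this class the median correction is -1.8 kcal/mol, four in five from -2.8 kcal/mol to -0.9 kcal/mol; this step's correction lies inside that range. The rule to carry over: electronic barrier less 1.8 kcal/mol gives the barrier in free energy, within 1.0 kcal/mol for at least four in five counted steps. On this step the rule predicts 95.2 kcal/mol, the calculation finds 95.2 kcal/mol, 0.0 kcal/mol away, inside the margin.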